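The forecaster could see the two structures, the bonds that change, the level and the medium, and it could see no number of the calculation. Partner A is `C=C=[CH:3][OH:4]`, which bears C3, O4, H3 and H4, and partner B is `[CH2:9]=[O:1]`, which bears O1 and C9. What do the drawings settle by themselves? Two bonds form, C9-H3 and O1-H4, and two break, H3-C3 and H4-O4. C3-O4 rises to a double bond and C9-O1 drops to a single bond. The products are `CO` and `C=C=C=O`, and the reacting atoms form a ring of six atoms at the transition state.

What the drawings leave open is the cost of all this and the shape of the saddle. The forecaster reasoned that the cumulated unit at C3 would make partner A a reasonable source of H3 as a hydride, and that partner B would accept it willingly. It argued that a carbon-bound hydrogen moving through a ring should cost partial loss of bonding at the saddle. From these two sides the forecaster inferred one figure for the barrier. The forecaster thought H4 would travel between the two oxygens like a proton with little resistance. The forecaster pictured H4 stretched from O4 and drawn close to O1, and it judged a length for each of these two bonds from that picture. The forecaster expected the step to be near thermoneutral, and it concluded that the transition state should stand central.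

Each of these claims needs its own number, and the height of the climb is the natural one to test at the start. Barriers are counted from the complex of the two partners; unless something else is named they are given in electronic energy, in the gas phase, at ωB97M-V/def2-TZVP//B3LYP-D3(BJ)/def2-SVP. The calculation gives a 38.7 kcal/mol barrier in electronic energy above the complex of the two partners at ωB97M-V/def2-TZVP//B3LYP-D3(BJ)/def2-SVP in the gas phase. The blind forecast of 36.0 kcal/mol for the barrier in electronic energy above the complex of the two partners at ωB97M-V/def2-TZVP//B3LYP-D3(BJ)/def2-SVP in the gas phase came out 2.7 kcal/mol too low. The step as a whole comes with a 2.4 kcal/mol reaction energy in electronic energy between the minima at the two ends of the path at ωB97M-V/def2-TZVP//B3LYP-D3(BJ)/def2-SVP in the gas phase.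

Where does H4 stand at the saddle? That has to be asked of each of its two bonds separately. On the side it is leaving, the optimised path goes from H4-O4 at 0.98 Å at the reactant end of the path to H4-O4 at 1.23 Å at the transition state. The forecast of 1.12 Å for H4-O4 came out 0.11 Å too short. On the receiving side, the structure has O1-H4 at 1.16 Å, on the way to O1-H4 at 0.97 Å at the product end of the path. The blind forecast of 1.32 Å for O1-H4 at the transition state came out 0.16 Å too long.

And the other hydrogen, H3? Its bond to carbon on the partner A side goes from H3-C3 at 1.10 Å at the reactant end of the path to H3-C3 at 1.31 Å at the transition state. Its new bond stands at C9-H3 at 1.37 Å, on the way to C9-H3 at 1.11 Å at the product end of the path.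

Distances alone are one measure of a saddle, and a careful reader will want a second. By bond order is meant the Wiberg bond order in the IAO basis, by charge the IAO charge, at B3LYP-D3(BJ)/def2-SVP. Which pair of frontier orbitals faces each other across the narrower gap? The gap from the HOMO of partner A to the LUMO of partner B at B3LYP-D3(BJ)/def2-SVP, 4.9 eV, is smaller than the gap from the HOMO of partner B to the LUMO of partner A at B3LYP-D3(BJ)/def2-SVP, 7.1 eV. Has charge actually moved between the partners at the saddle? Partner A has given up 0.16 e of charge at the transition state, and partner B has taken up 0.16 e of charge at the transition state. Which atoms carry it? The calculated path takes O1 from O1 with a charge of -0.33 e at the reactant end of the path to O1 with a charge of -0.45 e at the transition state. At the carbon of partner B the path runs from C9 with a charge of 0.15 e at the reactant end of the path to C9 with a charge of 0.02 e at the transition state.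

What remains to be known is the state of the bonds themselves. Of the two bonds being made, the bond order of C9-H3 at the transition state, 0.44, and that of O1-H4, 0.47, are about the same. Of the other two, the bond order of H4-O4 at the transition state, 0.40, is smaller than that of H3-C3, 0.48. The two carbon-oxygen bonds show C3-O4 with a bond order of 1.39 at the transition state and C9-O1 with a bond order of 1.33.

How much of each change has been completed at that point? For the bonds being made, C9-H3 has covered 46% of the way to its product bond order, and O1-H4 has covered 52% of the way to its product bond order. For the other two, H3-C3 has covered 48% of the way to its product bond order, and H4-O4 has covered 52% of the way to its product bond order. On average the four forming and breaking bonds stand at 50% of their change in bond order. Does anything interrupt the way from one end to the other? In the calculation, the path has a single stage. That leaves the look of the saddle: the blind forecast that the transition state would be central holds: this is a central transition state.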